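`COC(=O)O[C:1](=[CH2:6])[CH2:2][O:9][C:7]#[N:4]>>COC(=O)O[C:1]([CH2:6][N:4]=[C:7]=[O:9])=[CH2:2]`

`CC(=O)[C:1](=[CH2:6])[CH2:2][O:9][C:7]#[N:4]>>CC(=O)[C:1]([CH2:6][N:4]=[C:7]=[O:9])=[CH2:2]`

Read from left to right, both reactions drawn here are of one class: each is a [3,3]-sigmatropic rearrangement of an allylic cyanate or thiocyanate to an isocyanate or isothiocyanate.

One swap, nothing else: the group on C1 is a methoxycarbonyloxy group in the methoxycarbonyloxy member and an acetyl group in the acetyl member. In the methoxycarbonyloxy member C1 carries an oxygen, and that oxygen a carbonyl carbon with a methoxy group on it; in the acetyl member C1 carries a carbonyl carbon directly, with a methyl group on it. Everything else is shared. Each reactant is an allylic cyanate: C1 is double-bonded to the methylene end C6 and single-bonded to the methylene C2, and C2 holds O9, which carries the cyano group, C7 triple-bonded to N4. The bond changes are the same in both members. N4-C6 forms and O9-C2 breaks. C7-O9 rises to a double bond, C2-C1 rises to a double bond, C1-C6 drops to a single bond, and N4-C7 is drawn double in the product. The reacting atoms C1, C2, O9, C7, N4 and C6 form a ring of six atoms at the transition state. The changed group stands on C1: no bond to C1 forms or breaks, and C2 and C6, the two carbons where that happens, are its direct neighbours. Each product is an allylic isocyanate, with N4 on C6, C7 between N4 and O9, and the changed group on C1 of the alkene C1-C2.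

Every barrier below is an electronic energy at B3LYP-D3(BJ)/def2-SVP; no structure is optimised anew in the solvent model: the geometries are the gas-phase ones; the two barriers have one kind of zero: the reactant at its lowest located minimum; two barriers that lie 1.0 kcal/mol or less apart count as too close to call.

In the gas phase one finds a barrier of 18.9 kcal/mol for the methoxycarbonyloxy member and of 15.4 kcal/mol for the acetyl member, a gap of 3.5 kcal/mol with the acetyl member as the lower.

The methoxycarbonyloxy member's barrier stands at 17.5 kcal/mol and the acetyl member's at 15.0 kcal/mol in a conductor-like polarizable continuum model of toluene, a gap of 2.5 kcal/mol with the acetyl member as the lower.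

With the change of medium the methoxycarbonyloxy member's barrier moves by -1.4 kcal/mol and the acetyl member's by -0.4 kcal/mol; taken as the acetyl member's barrier less the methoxycarbonyloxy member's, the gap is -3.5 kcal/mol in the gas phase and -2.5 kcal/mol in the conductor-like model of toluene, a move of 1.0 kcal/mol.

For the 206 pairs counted in this class, which 148 reactions make up, a gap moves by 0.4 kcal/mol in the median where a barrier moves by 0.6 kcal/mol (sizes alone), and by 1.1 kcal/mol or less in eight pairs of ten; the order that is called in the gas phase, in 141 pairs, stands in the conductor-like model of toluene in 137, is turned round in none and is too close to call in 4; the count holds this pair too.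

Where a further pair of the class comes in, the gap in the conductor-like model of toluene is usually found within 1.1 kcal/mol of the gap in the gas phase; a barrier by itself moves by 0.6 kcal/mol in the median, more than a gap (0.4 kcal/mol) but less than twice as far; what is counted is how the change of medium carries through a pair, not the error of the continuum model.

This pair's gap moves by 1.0 kcal/mol, within the 1.1 kcal/mol that eight of ten keep; the pair's order holds: the acetyl member has the lower barrier in the gas phase and in the conductor-like model of toluene.

How often such an estimate holds was counted on some computed cases of the class; for further cases it may hold less often.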